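`CC(C)(C)[S@@:2](=O)[O:1][CH2:5][C:9](C(=O)C(F)(F)F)=[CH2:8]`

Which number is meant when someone quotes the barrier of this step?

Let us begin with the ring of atoms in which the bonds change: at the transition state the reacting atoms S2, O1, C5, C9 and C8 form a ring of five, and you can find each of them in the reaction as drawn, `CC(C)(C)[S@@:2](=O)[O:1][CH2:5][C:9](C(=O)C(F)(F)F)=[CH2:8]>>CC(C)(C)[S:2](=O)([CH2:8][C:9](C(=O)C(F)(F)F)=[CH2:5])=[O:1]`. As drawn, from left to right, this step is a [2,3] rearrangement of an allyl sulfinate to an allyl sulfone. Read the left side along the chain. S2 carries a tert-butyl group and a doubly bonded oxygen, and it is joined through O1 to the methylene carbon C5. C5 is attached to C9, and C9 holds a double bond to the methylene end C8 and also carries a carbonyl group with a trifluoromethyl group on it. On the right side, S2 is attached to C8 and has two doubly bonded oxygens, and the double bond runs from C9 to C5. So C8-S2 forms and C5-O1 breaks. C8-C9 drops to a single bond, C9-C5 rises to a double bond, and O1-S2 rises to a double bond.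

All of that comes from the drawing, and it leaves your question open. How high does the saddle point stand? From which point does the count begin? How much does the answer move when the energy of the same structures comes from another method? And where does the step end?

Let us settle the terms of the count: what follows is electronic energy at ωB97M-V/def2-TZVP on geometries from B3LYP-D3(BJ)/def2-SVP in the gas phase, with each barrier counted from the reactant at its lowest located minimum, wherever nothing else is named. The calculation gives the step a barrier of 22.7 kcal/mol at ωB97M-V/def2-TZVP//B3LYP-D3(BJ)/def2-SVP in the gas phase, in electronic energy, above the reactant at its lowest located minimum.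

Now the starting point. The path itself begins at a minimum of its own, and that is a second place to start the count. The same saddle point then carries a barrier of 21.7 kcal/mol at ωB97M-V/def2-TZVP//B3LYP-D3(BJ)/def2-SVP in the gas phase, in electronic energy, above the minimum at the reactant end of the path.

Next, keep the structures and change the method behind the energy. Level after level on the same structures (the saddle point and the minima on both sides, from B3LYP-D3(BJ)/def2-SVP), the barrier in electronic energy above the reactant at its lowest located minimum in the gas phase reads 27.0 kcal/mol at B3LYP-D3(BJ)/def2-SVP, 28.0 kcal/mol at M06-2X/6-311+G(d,p), 16.0 kcal/mol at PBE0-D3(BJ)/def2-TZVP, 27.3 kcal/mol at ωB97X-D/def2-SVP and 22.7 kcal/mol at ωB97M-V/def2-TZVP.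

Two comparisons start from the method that produced the geometries. In electronic energy in the gas phase, the change from B3LYP-D3(BJ)/def2-SVP to PBE0-D3(BJ)/def2-TZVP//B3LYP-D3(BJ)/def2-SVP lowers the barrier, counted from the reactant at its lowest located minimum, by 11.0 kcal/mol. The other comparison runs like this: in electronic energy in the gas phase, the change from B3LYP-D3(BJ)/def2-SVP to ωB97X-D/def2-SVP//B3LYP-D3(BJ)/def2-SVP moves the barrier, counted from the reactant at its lowest located minimum, by 0.3 kcal/mol: the two values count as about the same.

That leaves the end of the step. The step has a -12.7 kcal/mol reaction energy at ωB97M-V/def2-TZVP//B3LYP-D3(BJ)/def2-SVP in the gas phase, in electronic energy, between the minima at the two ends of the path. The path shows a 0.0 kcal/mol reaction energy at B3LYP-D3(BJ)/def2-SVP in the gas phase, in electronic energy, between the minima at the two ends of the path.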